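On seeing the structures, the forecaster thought of a sigmatropic shift through six atoms. The reactant `C[Si](C)(C)[C:8]([N:3](C)[CH2:7][CH:1]=[CH2:9])=[CH2:6]` has an allyl group on N3, made of C7, C1 and C9. N3 is also bonded to C8, which bears the trimethylsilyl group and is doubly bonded to C6. The product is `C[Si](C)(C)/[C:8](=[N:3]\C)[CH2:6][CH2:9][CH:1]=[CH2:7]`.

What has to change can be read from the two drawings. C6-C9 forms and N3-C7 breaks. C8-N3 rises to a double bond, and so does C7-C1. C6-C8 drops to a single bond, as does C1-C9. The six reacting atoms C6, C8, N3, C7, C1 and C9 make up a ring at the transition state, and the calculation has it as a chair.

How would the two bonds stand at the saddle point? The forecaster reasoned that the lone pair on nitrogen pushes electron density toward C6. It reasoned that the breaking side would therefore run somewhat ahead, so that the bond from nitrogen to the allyl group should be loosened while the new carbon-carbon bond should still be fairly long. The forecaster pictured one motion in which both bonds change.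

Where along the way would the transition state lie? The forecaster argued that the imine side should be the more stable one, because a carbon-nitrogen double bond and a carbon-carbon single bond would replace a carbon-carbon double bond and a weaker carbon-nitrogen single bond. The forecaster judged both bonds to be at intermediate distances, so it expected a central transition state.

How high would the barrier be? The forecaster assumed that a neutral enamine without charge assistance should rearrange only with some difficulty, and it guessed its barrier on that ground.

Now the calculation, beginning with the geometry. The optimised saddle point has a single imaginary frequency of 549i cm-1. The new bond comes out with C6-C9 at 2.18 Å at the transition state, against C6-C9 at 1.55 Å at the product end of the path. On that distance, the blind forecast of 2.25 Å for C6-C9 at the transition state is 0.07 Å longer than the calculated value and counts as a hit.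

The next question is the bond that is given up. In the reactant the computed geometry has N3-C7 at 1.46 Å at the reactant end of the path, and the saddle point shows N3-C7 at 1.96 Å at the transition state. The forecast of 2.00 Å for N3-C7 is 0.04 Å longer than the calculated value and counts as a hit.

How the stretching is shared in the mode that crosses the saddle point is also available: of the stretching of the two forming and breaking bonds in the imaginary mode, C6-C9 makes up 42%, and of the stretching of the two forming and breaking bonds in the imaginary mode, N3-C7 makes up 58%.

How far have the bonds come? A word on the measures: the bond orders are of Wiberg's kind, in the IAO basis and the charges are IAO charges, at B3LYP-D3(BJ)/def2-SVP. The saddle point carries a C6-C9 bond order of 0.40 at the transition state and an N3-C7 bond order of 0.50. The four bonds that change their order stand with a C8-N3 bond order of 1.39, a C7-C1 bond order of 1.39 and a C6-C8 bond order of 1.45, and with a C1-C9 bond order of 1.50. Counted as progress, C6-C9 stands at 41% of its change in bond order, and N3-C7 stands at 49% of its change in bond order. For the pair, the two forming and breaking bonds have made 45% of their change in bond order on average. The analysis assigns a synchronicity of 0.91 at the transition state, and along the path the bonds change in one stage. As to the place of the saddle point, the blind forecast that the transition state would be central holds: the transition state is central.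

The charges on the reacting ends can be followed too. The calculation finds -0.23 e on N3 at the reactant end of the path and -0.25 e on N3 at the transition state. The allyl carbon next to it has -0.13 e on C7 at the reactant end of the path and -0.19 e on C7 at the transition state.

Last come the energies, and their convention is this: the level is ωB97M-V/def2-TZVP//B3LYP-D3(BJ)/def2-SVP in the gas phase and the energies are given in enthalpy, unless something else is named; a barrier is counted from the reactant at its lowest located minimum. Between the two sides there is a reaction energy in enthalpy between the separate, relaxed molecules of the two sides at ωB97M-V/def2-TZVP//B3LYP-D3(BJ)/def2-SVP in the gas phase that comes to -4.2 kcal/mol. The climb to the chair saddle point amounts to a barrier of 39.6 kcal/mol in enthalpy above the reactant at its lowest located minimum at ωB97M-V/def2-TZVP//B3LYP-D3(BJ)/def2-SVP in the gas phase. For this height, the blind forecast of 28.0 kcal/mol for the barrier in enthalpy above the reactant at its lowest located minimum at ωB97M-V/def2-TZVP//B3LYP-D3(BJ)/def2-SVP in the gas phase lies 11.6 kcal/mol under the calculated value.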